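Start with the bonds that have to be made and broken, and read them off the reaction as drawn: `CC(C)(C)[CH2:4][CH2:3][O:8][C:2](C(F)(F)F)=[O:5]>>CC(C)(C)[CH:4]=[CH2:3].FC(F)(F)[C:2](=[O:8])[OH:5]`. As drawn, from left to right, this step is an ester pyrolysis (syn elimination of an acid from a carboxylic or carbonic ester).

What do you have on the left? One molecule, an ester. Its acid part is built around C2: this carbon carries a trifluoromethyl group, a double bond to O5 and a single bond to O8. Its alcohol part runs from O8 to C3, a methylene carbon, and on to C4, which carries a tert-butyl group and two hydrogens, one of them H4.

Which bonds break? Two of them: H4-C4 breaks, and C3-O8 breaks. Which bond forms? One: H4-O5 forms, a new bond between a hydrogen on C4 and the carbonyl oxygen of the same molecule. Three further bonds change their order. C4-C3 rises to a double bond. O8-C2 rises to a double bond. C2-O5 drops to a single bond.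

How many atoms take part in all this? Six: H4, C4, C3, O8, C2 and O5. At the saddle point these reacting atoms form a ring of six atoms. The tert-butyl group on C4 and the trifluoromethyl group on C2 stand outside that ring.

And what do you have on the right? Two molecules. One is an alkene, whose new double bond joins C4, bearing the tert-butyl group and one hydrogen, to C3, bearing two hydrogens. The other is a carboxylic acid, whose C2 bears the trifluoromethyl group, O8 as its carbonyl oxygen and O5 as its hydroxyl oxygen, with the former H4 on O5.

B3LYP-D3(BJ)/def2-SVP for energies, geometries and harmonic frequencies alike, an ideal gas at 298.15 K and 1 atm; in this class one molecule passes through the saddle point, and barriers count from the reactant at its lowest located minimum. From electronic to Gibbs free energy a barrier adds three changes: zero-point energy, thermal enthalpy, and entropy times minus the temperature. The barrier goes from 46.7 kcal/mol in electronic energy to 41.7 kcal/mol in free energy: by -5.0 kcal/mol. By itself the entropy term is -0.1 kcal/mol: on one molecule's way to the saddle point, translation and nearly all rotation stay as they were. 208 reactions counted for the class: a median correction of -4.8 kcal/mol, four in five between -5.8 kcal/mol and -3.8 kcal/mol; here it lies inside that range. For a further reaction of the class: its electronic barrier less 4.8 kcal/mol, margin 1.0 kcal/mol: enough in at least four of five counted reactions. 46.7 kcal/mol less 4.8 kcal/mol leaves 41.9 kcal/mol; computed: 41.7 kcal/mol; the gap, 0.2 kcal/mol, lies inside the margin.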